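Notes to self on the ring closure of `C=[N+]([O-])C1CC1` with `C#CC(C)=O`, starting at the reactant end where both partners are still intact as drawn.

With labels, the first partner is `C1CC1[N+:6](=[CH2:2])[O-:5]`. N6 carries the cyclopropyl group and a formal positive charge, it is double-bonded to the methylene carbon C2, and it is single-bonded to O5, which carries the formal negative charge. The second partner is `CC(=O)[C:8]#[CH:4]`: a triple bond between C8 and the terminal carbon C4, with the acetyl group sitting on C8.

The product is `CC(=O)[C:8]1=[CH:4][O:5][N:6](C2CC2)[CH2:2]1`. Reading the two sides against each other gives the bookkeeping. C2-C8 forms. O5-C4 forms. C2-N6 drops to a single bond. The triple bond C8-C4 is drawn as a double bond in the product. The formal charges on N6 and O5 are gone. The new ring as drawn has five members, namely C2, N6, O5, C4 and C8, and the acetyl group ends up on the ring carbon next to the methylene. At the transition state the reacting atoms likewise form a ring of five atoms.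

Questions to carry along the path. How long are the two new contacts at the start of the bond-changing stretch? Where on that stretch does the transition state lie, and how high is it? Is there any stop on the way? Where does each new bond reach its midpoint? What do the ring bonds look like at the product end?

Conventions, so I can read these notes again: by bond order is meant the Wiberg bond order in the IAO basis, and what follows is electronic energy at B3LYP-D3(BJ)/def2-SVP in the gas phase wherever nothing else is named, with each barrier counted from the complex of the two partners.

Start with the distances between the carbon ends and between the oxygen and the terminal alkyne carbon. In the calculation, 2% into the stretch of the path in which the bonds change, the electronic energy at B3LYP-D3(BJ)/def2-SVP in the gas phase stands at 3.4 kcal/mol above the complex of the two partners; C2-C8 is 2.79 Å long (bond order 0.05), O5-C4 is 2.35 Å long (0.11).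

Next thing to locate is the top. On the computed path, the transition state lies at 33% of the stretch of the path in which the bonds change, and judged by how far the bond changes have come, the transition state is early. The climb to it comes out as a barrier in electronic energy above the complex of the two partners at B3LYP-D3(BJ)/def2-SVP in the gas phase that comes to 10.2 kcal/mol. A single-point check on the same geometries yields a barrier in electronic energy above the complex of the two partners at ωB97M-V/def2-TZVP//B3LYP-D3(BJ)/def2-SVP in the gas phase that comes to 13.2 kcal/mol.

Is there an intermediate anywhere between the partners and the ring? As for the profile, the path has a single stage.

Now the midpoint of each new bond, taken one at a time. For the carbon-carbon contact, C2-C8 is half changed at 49% of the stretch of the path in which the bonds change. For the oxygen-carbon contact, O5-C4 is half changed at 42% of that stretch.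

What remains is the product end, where the things to look at are the two ring bonds and the energy of the closed ring. There, 99% into the stretch of the path in which the bonds change, the electronic energy at B3LYP-D3(BJ)/def2-SVP in the gas phase stands at 37.5 kcal/mol below the complex of the two partners; C2-C8 is 1.52 Å long (bond order 0.97), O5-C4 is 1.37 Å long (1.07).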